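The forecaster looked at `NC(=O)[CH:3]=[CH2:2].COc1ccc([C:4](=[O:8])[O:9][OH:7])cc1>>NC(=O)[C@H:3]1[CH2:2][O:7]1.COc1ccc([C:4]([OH:8])=[O:9])cc1` and reasoned that the peroxide oxygen O7 would act as the electrophile toward the double bond. The step drawn here, read from left to right, is an epoxidation of an alkene by a peracid (the Prilezhaev reaction). Partner A is `[CH2:2]=[CH:3]C(N)=O`, which bears C2 and C3, and partner B is `COc1ccc([C:4](=[O:8])[O:9][OH:7])cc1`, which bears H7, C4, O7, O8 and O9. On partner A, C3 carries the amide group and C2 is a methylene end. On partner B, O7 is joined to O9 and H7, O8 is the carbonyl oxygen on C4, and a methoxy group stands para on the ring. On the right of the drawing, the double bond is gone and O7 bridges C2 and C3. The acid on the right has O8 bearing the former H7 and O9 doubly bonded to C4. Reading the two sides, C2-O7, C3-O7 and H7-O8 form, while O7-O9 and O7-H7 break.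

The forecaster reasoned that the amide on C3 would pull electron density out of the double bond and that this should raise the barrier. The methoxy group was thought to push density toward partner B and to make it a slightly weaker electrophile, which should add a little more. Bonding of O7 to C2 would leave positive character on C3 beside the carbonyl, and the forecaster judged that unfavourable. The amide should also make C3 less accessible. The forecaster concluded that C2-O7 should be the shorter forming bond and that C3-O7 should be somewhat longer. The forecaster pictured both forming bonds as still long and O7-O9 as only partly stretched. That should put the transition state in the middle of the path, neither clearly early nor late.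

The calculation comes next, with the saddle point itself. The path has a single stage. Start at the methylene end, where the optimised structure has C2-O7 measuring 1.94 Å at the transition state. The forecast of 2.01 Å for C2-O7 is 0.07 Å longer than the calculated value and counts as a hit. At the amide end, the same structure has C3-O7 measuring 2.17 Å. The forecast of 2.16 Å for C3-O7 is 0.01 Å shorter than the calculated value and counts as a hit. The peroxide bond goes from O7-O9 measuring 1.43 Å at the reactant end of the path to O7-O9 measuring 1.84 Å at the transition state. For the hydrogen in transit, the saddle point shows O7-H7 measuring 1.03 Å and H7-O8 measuring 1.54 Å.

What does it take to reach this structure? The level is ωB97M-V/def2-TZVP//B3LYP-D3(BJ)/def2-SVP in the gas phase, the energies are given in electronic energy and a barrier is counted from the separated molecules, unless something else is named. From end to end, the step comes to a -50.5 kcal/mol reaction energy between the separate, relaxed molecules of the two sides, in electronic energy at ωB97M-V/def2-TZVP//B3LYP-D3(BJ)/def2-SVP in the gas phase. Bending the partners into shape is the first cost. The electronic distortion energy of partner B at B3LYP-D3(BJ)/def2-SVP in the gas phase, 28.2 kcal/mol, is larger than that of partner A, 4.1 kcal/mol. Against that cost stands an electronic interaction energy of -18.4 kcal/mol between the two distorted partners at the transition state at B3LYP-D3(BJ)/def2-SVP in the gas phase. The 4.1 kcal/mol of electronic energy to distort partner A, the 28.2 kcal/mol of electronic energy to distort partner B and the electronic interaction energy of -18.4 kcal/mol between them add up to the barrier of 13.9 kcal/mol in electronic energy above the separated molecules at B3LYP-D3(BJ)/def2-SVP in the gas phase. Going from the gas phase to the SMD (solvation model based on density) continuum model of toluene at B3LYP-D3(BJ)/def2-SVP, in electronic energy, moves the barrier, counted from the separated molecules, by 0.7 kcal/mol: the two values count as about the same. Going from the gas phase to the SMD (solvation model based on density) continuum model of acetonitrile at B3LYP-D3(BJ)/def2-SVP, in electronic energy, raises the barrier, counted from the separated molecules, by 1.5 kcal/mol. Level after level on the same structures (the saddle point and the minima on both sides, from B3LYP-D3(BJ)/def2-SVP), the barrier in electronic energy above the separated molecules in the gas phase reads 13.9 kcal/mol at B3LYP-D3(BJ)/def2-SVP, 15.7 kcal/mol at B3LYP-D3(BJ)/def2-TZVP, 18.8 kcal/mol at PBE0-D3(BJ)/def2-TZVP, 22.9 kcal/mol at ωB97X-D/6-311+G(d,p) and 25.7 kcal/mol at ωB97M-V/def2-TZVP. The blind forecast of 19.0 kcal/mol for the barrier in electronic energy above the separated molecules at ωB97M-V/def2-TZVP//B3LYP-D3(BJ)/def2-SVP in the gas phase lies 6.7 kcal/mol under the calculated value.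

Last comes the look of the saddle point. By bond order is meant the Wiberg bond order in the IAO basis, at B3LYP-D3(BJ)/def2-SVP. For the two new bonds at O7, the bond order of C3-O7 at the transition state, 0.27, is smaller than that of C2-O7, 0.38. On the breaking side, the bond order of O7-H7 at the transition state, 0.66, is larger than that of O7-O9, 0.51. Counted as progress, C2-O7 stands at 41% of its change in bond order at the transition state, C3-O7 stands at 30% of its change in bond order and O7-O9 stands at 48% of its change in bond order. Turning to the hydrogen, H7-O8 stands at 17% of its change in bond order and O7-H7 stands at 16% of its change in bond order. Along the path H7-O8 and O7-H7 change together. Along the path O7-O9 changes before O7-H7. The several forming and breaking bonds have made 30% of their change in bond order on average at the transition state, with a synchronicity of 0.77 at the transition state. The blind forecast that the transition state would be central does not hold: the saddle point is early.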